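Which groups sit on the reacting atoms? The step as drawn is `CC(C)[C:9]([C-:3](S(C)(=O)=O)[N+:6](C)=[CH2:8])=[O:5]>>CC(C)[C:9]1=[C:3](S(C)(=O)=O)[N:6](C)[CH2:8][O:5]1`.

As drawn, from left to right, this step is a ring closure of an acyl azomethine ylide to a 4-oxazoline.

What does the reactant carry at these atoms? C8 is a methylene end, doubly bonded to N6. N6 bears a methyl group and a formal positive charge. N6 is joined to C3, which bears a methylsulfonyl group and a formal negative charge. C3 is also joined to C9, the carbon of a carbonyl group, and C9 bears an isopropyl group. O5 is the oxygen of that carbonyl group. The two ends that meet are C8 and O5, linked in the reactant by a chain through N6, C3 and C9.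

What stands on the product side? The product has a five-membered ring and carries no formal charges. In it, C8 is a methylene carbon between N6 and O5, and O5 is an ether-type ring oxygen.

Which bonds differ between the two sides? C8-O5 is the new bond, and it closes the ring. N6-C8 drops to a single bond. C9-O5 drops to a single bond. C3-C9 rises to a double bond. No pair of atoms bonded in the reactant is parted in the product.

Both levels are run on one set of geometries, from B3LYP-D3(BJ)/def2-SVP; by reaction energy is meant the difference between the reactant and the product, each at its lowest located minimum; all energies are electronic energies in the gas phase.

At B3LYP/def2-SVP this step's reaction energy is -12.8 kcal/mol; at B3LYP-D3(BJ)/def2-SVP it is -11.1 kcal/mol: a shift of +1.7 kcal/mol.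

For this class (55 counted steps), the median shift is +1.0 kcal/mol, with eight of ten between +0.4 kcal/mol and +1.7 kcal/mol; this step is among those counted and lies at the upper end of that span.

For a further step of this class, the class's rule gives that step's reaction energy at B3LYP-D3(BJ)/def2-SVP as the one at B3LYP/def2-SVP plus 1.0 kcal/mol, allowing 0.7 kcal/mol, that span's farthest reach from its median; what the margin covers is the shift's spread among the counted steps, not the error of either level; 0.7 kcal/mol of margin on a median of 1.0 kcal/mol is more than half: what carries to a further step is the direction of the shift more than its size.

For this step the rule yields -12.8 kcal/mol plus 1.0 kcal/mol, that is -11.8 kcal/mol; at B3LYP-D3(BJ)/def2-SVP the calculation gives -11.1 kcal/mol, a gap of 0.7 kcal/mol, inside the margin; if the 1.0 kcal/mol is left out, the gap comes to 1.7 kcal/mol.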